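In the reaction `C/[N+:3]([CH2-:6])=[CH:9]\C#N.CS[C:2]#[C:5]C>>CS[C:2]1=[C:5](C)[C@@H:9](C#N)[N:3](C)[CH2:6]1` two bonds have to be made, C9-C5 and C6-C2, and none has to be broken. The step drawn here, read from left to right, is a 1,3-dipolar cycloaddition of an azomethine ylide to an alkyne. The azomethine ylide is an open chain of three reacting atoms, C6, N3 and C9. C6 is a methylene end that bears two hydrogens and the formal negative charge. N3 bears the formal positive charge and a methyl group; it is singly bonded to C6 and doubly bonded to C9. C9 bears one hydrogen and a cyano group, so the two ends of the ylide are different. The alkyne joins C2 and C5 by a triple bond, and neither carbon bears a hydrogen. C2 bears a methylsulfanyl group, attached through sulfur, and C5 bears a methyl group, so the two alkyne carbons are different as well. The reaction as drawn pairs the methylene end C6 with the sulfur-bearing C2, and the cyano-bearing C9 with the methyl-bearing C5. The product has a new five-membered ring of N3, C6, C2, C5 and C9, closed by the two new bonds. C5-C2, a triple bond in the alkyne, is the double bond of this ring, with the methylsulfanyl group on C2 and the methyl group on C5; N3-C9, a double bond in the ylide, is now a single bond. N3 is a neutral ring nitrogen bearing its methyl group, C6 bears two hydrogens, and C9 is a stereocentre bearing its hydrogen and the cyano group. Geometries from B3LYP-D3(BJ)/def2-SVP; on them electronic energies in the gas phase, barriers from the complex of the two partners. From the separated molecules this step's barrier at B3LYP-D3(BJ)/def2-SVP reads -2.0 kcal/mol: the minus sign means that the saddle point lies below them; they first bind to a complex 9.1 kcal/mol below them, and from that complex the barriers here are counted. The depth of the complex is no sharp number here: in a double-zeta basis close partners borrow each other's basis functions, and that lowers both the complex and the transition state by a few kcal/mol against the separated molecules. This step's barrier reads 7.1 kcal/mol at B3LYP-D3(BJ)/def2-SVP and 8.0 kcal/mol at B3LYP-D3(BJ)/def2-TZVP, a move by +0.9 kcal/mol. Among the 137 steps of its class computed alike the median move is +0.9 kcal/mol; between +0.2 kcal/mol and +1.4 kcal/mol lie eight of ten: this step lies inside that span. In eight of ten or more of these steps the class's median, added to the barrier at B3LYP-D3(BJ)/def2-SVP, gave the barrier at B3LYP-D3(BJ)/def2-TZVP to within 0.7 kcal/mol: on a next step of the class computed alike allow for that much. On this step itself 7.1 kcal/mol with the median added gives 8.0 kcal/mol, 0.0 kcal/mol from the 8.0 kcal/mol at B3LYP-D3(BJ)/def2-TZVP: within that allowance; with nothing added the two barriers lie 0.9 kcal/mol apart; this step is one of the 137 steps counted.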